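`COC(=O)c1cc[c:6](-[c:9]2[n:5][o:3][c:8](=O)[o:2]2)cc1`

Which of the bonds C6-N5, C6-C9, N5-O3 and C8-O2 have to be made, and which have to be broken? Take the drawing in front of you: `COC(=O)c1cc[c:6](-[c:9]2[n:5][o:3][c:8](=O)[o:2]2)cc1>>COC(=O)c1cc[c:6]([N:5]=[C:9]=[O:2])cc1.O=[C:8]=[O:3]`. The step drawn here, read from left to right, is a loss of carbon dioxide from a dioxazolone to an isocyanate (the Lossen type).

On the left you have a single molecule, `COC(=O)c1cc[c:6](-[c:9]2[n:5][o:3][c:8](=O)[o:2]2)cc1`. What is it? A benzene ring with two groups para to each other: a methyl ester group and a five-membered dioxazolone ring. Now walk round that heterocycle. C9 is joined to the benzene carbon C6, and from C9 the ring runs through N5, O3, C8 and O2 back to C9. What sits on C8? It bears a carbonyl oxygen outside the ring, beside its two ring oxygens, O2 and O3. And at C6? Its other two neighbours are ring carbons, each bearing a hydrogen.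

On the right you have two molecules. One is the isocyanate `COC(=O)c1cc[c:6]([N:5]=[C:9]=[O:2])cc1`, with the chain C6, N5, C9, O2. The other is carbon dioxide, `O=[C:8]=[O:3]`, in which C8 holds O3 and the former carbonyl oxygen.

So which bonds change? C6-N5 is the one new bond, and C6-C9, N5-O3 and C8-O2 are lost. C6 passes from C9 to N5. You can see that N5 now has C9 and C6 as its neighbours. C9-O2 rises to a double bond, and O3-C8 rises to a double bond as well.

The geometries come from B3LYP-D3(BJ)/def2-SVP and stay the same at both levels; each reaction energy is taken between the separate, relaxed molecules of the two sides; the comparison is of electronic energies in the gas phase. From B3LYP-D3(BJ)/def2-SVP to B3LYP-D3(BJ)/def2-TZVP this step's reaction energy goes from -42.1 kcal/mol to -46.0 kcal/mol; the shift is -3.9 kcal/mol. For this class (256 counted steps), the shift has a median of -3.9 kcal/mol, eight of ten from -4.5 kcal/mol to -3.5 kcal/mol; among those counted, this step lies inside that span. On a further step of the class, take 3.9 kcal/mol off the value at B3LYP-D3(BJ)/def2-SVP, and the result estimates its reaction energy at B3LYP-D3(BJ)/def2-TZVP, allowing 0.6 kcal/mol (how far the span above reaches from its median); it is the shift's spread that the margin measures: how near either level comes to the true value is another matter. Worked on this step, -42.1 kcal/mol less 3.9 kcal/mol makes -46.0 kcal/mol: the value at B3LYP-D3(BJ)/def2-TZVP, to the tenth.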